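Question: how high is the barrier for the loss of methane from `C[C@H]1CN=CO1`, and what does the transition state look like?

The forecaster thought at once of an elimination at a single carbon. That much can be read off the drawn structures. In `C1=NC[C@H:5]([CH3:7])[O:1]1` the ring carbon C5 carries the hydrogen H5 and the methyl carbon C7, and it is bonded to the ring oxygen O1. In the step `C1=NC[C@H:5]([CH3:7])[O:1]1>>C1=NC[C-:5]=[O+:1]1.[CH4:7]` the bond C5-H5 breaks, the bond C7-C5 breaks, and the bond C7-H5 forms. H5 and C7 leave as methane, `[CH4:7]`. What stays is the five-membered ring `[C-:5]1=[O+:1]C=NC1`, in which C5 keeps only its two ring neighbours and is drawn with a negative formal charge beside a positively charged O1. The three reacting atoms C5, H5 and C7 make a ring of three atoms at the transition state.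

The forecaster reasoned that two bonds are given up for a single new one, so that the step should cost a great deal of energy. It reasoned that the barrier would be set almost entirely by that cost, and that the reverse insertion into methane would be cheap. The forecaster held that the oxygen next to C5 mattered above all else in the molecule. A lone pair on O1 was expected to stabilise the two-coordinate carbon, and that help was expected to pull the barrier below what a bare alkane would need. The forecaster argued that the same stabilisation should give the reverse insertion a real barrier of its own, so that the transition state would sit late without lying at the very end of the path. For the geometry, the forecaster pictured H5 already on its way to the methyl carbon. The bond from C5 to H5 was expected to be clearly stretched, and the new bond from C7 to H5 was expected to be partly made. The forecaster pictured the whole as a carbene in contact with a methane molecule.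

Now the calculation, starting with the geometry. It finds that the path runs in one stage. At the start the molecule has a C5-H5 distance of 1.10 Å at the reactant end of the path and a C7-C5 distance of 1.52 Å. The saddle point shows 1.43 Å for C7-H5 and 1.20 Å for C5-H5 and 2.25 Å for C7-C5 at the transition state, and it has a single imaginary frequency of 1201i cm-1. The finished methane has a C7-H5 distance of 1.10 Å at the product end of the path. On the motion along that mode, C7-H5 makes up 81% of the stretching of the three forming and breaking bonds in the imaginary mode, while C5-H5 makes up 18% of the stretching of the three forming and breaking bonds in the imaginary mode.

How far have the bonds changed at this point? A word on the measures used: the charges are IAO charges and the bond orders are of Wiberg's kind, in the IAO basis, at B3LYP-D3(BJ)/def2-SVP. The calculation gives a bond order of 0.30 for C7-H5 at the transition state and a bond order of 0.64 for C5-H5. For the bond between the two carbons it gives a bond order of 0.59 for C7-C5, and for the bond to oxygen a bond order of 1.11 for C5-O1. Over the set, the three forming and breaking bonds have made 35% of their change in bond order on average. The charges at the methyl carbon are a charge of -0.39 e on C7 at the reactant end of the path and a charge of -0.49 e on C7 at the transition state.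

Then the energies, with their convention stated once: what follows is electronic energy at ωB97M-V/def2-TZVP on geometries from B3LYP-D3(BJ)/def2-SVP in the gas phase wherever nothing else is named, with each barrier counted from the minimum at the reactant end of the path. The calculation gives a barrier of 90.1 kcal/mol in electronic energy above the minimum at the reactant end of the path at ωB97M-V/def2-TZVP//B3LYP-D3(BJ)/def2-SVP in the gas phase. For the step as a whole it gives a reaction energy of 61.6 kcal/mol in electronic energy between the minima at the two ends of the path at ωB97M-V/def2-TZVP//B3LYP-D3(BJ)/def2-SVP in the gas phase. At this level the barrier lies further above the reaction energy than the forecaster's initial guess of a cheap reverse insertion implied.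

The guesses can now be taken one at a time. On the height of the climb, the blind forecast of 82.0 kcal/mol for the barrier in electronic energy above the minimum at the reactant end of the path at ωB97M-V/def2-TZVP//B3LYP-D3(BJ)/def2-SVP in the gas phase came out 8.1 kcal/mol too low. On the place of the saddle point along the path, the blind forecast that the transition state would be late does not hold: the transition state is early. On the new bond of the methane, the blind forecast of 1.30 Å for C7-H5 at the transition state came out 0.13 Å too short, which counts as a hit. On the bond that C5 gives up to hydrogen, the forecast of 1.40 Å for C5-H5 came out 0.20 Å too long.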